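The bonds to be made and broken are named by the atom labels of the reaction `C[CH:9]([N:3]1C[CH2:4]1)[CH3:2]>>C[CH-:9][N+:3]1=[CH:4]C1.[CH4:2]`. What changes in this step is this: a carbon-hydrogen bond forms, a carbon-carbon bond breaks, a carbon-hydrogen bond breaks and a carbon-nitrogen single bond becomes a double bond; the class of this step holds steps that start from one molecule, taken from two public data sets and computed anew, that share one pattern of such changes with it. Membership goes by the changing bonds and by which of them share an atom, not by what else the molecule bears; the largest member has 10 non-hydrogen atoms.

C2-H4 forms, while C9-C2 and C4-H4 break. The reactant `C[CH:9]([CH3:2])[N:3]1C[CH2:4]1` is an aziridine: a three-membered ring of N3, C4 and one further methylene carbon, with an isopropyl group on N3. C9 is the central carbon of that isopropyl group, bonded to N3, to the methyl carbon C2, to another methyl carbon and to one hydrogen. C4 is a ring methylene carbon bonded to N3, and H4 is one of its two hydrogens. C2 and C4 share no bond in the reactant: the chain from one to the other runs through C9 and N3. One molecule gives two. C2, with its three hydrogens and the former H4, makes up methane, `C`. What is new in the other product, `C[CH-:9][N+:3]1=[CH:4]C1`, is a double bond between N3 and C4 inside the ring, with a formal positive charge on N3 and a formal negative charge on C9. C4 now bears one hydrogen, and C9 bears its remaining methyl group, one hydrogen and N3.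

One level throughout, B3LYP-D3(BJ)/def2-SVP, geometries and harmonic frequencies included; 298.15 K, an ideal gas at 1 atm; in this class one molecule passes through the saddle point; each barrier is taken from the minimum at the reactant end of the path. Zero-point energy, thermal enthalpy and entropy all change on the way up; the first two changes, and minus the temperature times the third, make the electronic barrier a free energy of activation. For this step the calculation gives 83.7 kcal/mol in electronic energy and 76.6 kcal/mol in free energy: its correction is -7.1 kcal/mol. One molecule keeps its translation and nearly all its rotation: the entropy term alone comes to -1.2 kcal/mol. The class is counted over 69 steps: their median correction is -6.3 kcal/mol, and four in five of them fall between -7.3 kcal/mol and -4.1 kcal/mol; the step told here lies inside that range. The rule to carry over: electronic barrier less 6.3 kcal/mol gives the barrier in free energy, within 2.2 kcal/mol for at least four in five counted steps. For this step the median correction gives 77.4 kcal/mol, the computed barrier 76.6 kcal/mol: a gap of 0.8 kcal/mol, inside the margin. B3LYP-D3(BJ)/def2-SVP puts this step's electronic barrier too low: on the same geometries ωB97M-V/def2-TZVP gives 91.9 kcal/mol.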